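`CC(=O)[CH:1]=[N+:5]=[N-:6].FC(F)(F)[C:4]#[CH:3]`

Two bonds have to be made here: C1-C3 forms and N6-C4 forms. Nothing is cut outright. The partners are the diazo ketone `CC(=O)[CH:1]=[N+:5]=[N-:6]` and the alkyne `FC(F)(F)[C:4]#[CH:3]`. In the first, C1 carries the acetyl group and a hydrogen, and it is tied through N5 to the terminal nitrogen N6. In the second, C4 carries the trifluoromethyl group and C3 is the end with the hydrogen. Joining C1 to C3 and N6 to C4 closes a ring, and the product is `CC(=O)[C@@H:1]1[N:5]=[N:6][C:4](C(F)(F)F)=[CH:3]1`, with the acetyl group on C1 and the trifluoromethyl group on C4, next to N6. As drawn, C1-N5 drops to a single bond, and the triple bond C3-C4 is drawn as a double bond in the product.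

At the saddle point the reacting atoms C1, N5, N6, C4 and C3 form a ring of five atoms, and the acetyl carbonyl group lies s-trans to the reacting C1-N5 double bond.

For somebody who wants to use such a result, the open questions are plain ones. How high is the barrier for this ring closure? How much energy does the ring closure set free? And how does each answer depend on the level at which the energy is taken, when the structures themselves stay as they were optimised?

A word on conventions comes before any energy: the level is B3LYP-D3(BJ)/def2-SVP in the gas phase and the energies are given in electronic energy, unless something else is named; a barrier is counted from the separated molecules.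

Now the barriers. On the optimised structures, the barrier in electronic energy above the separated molecules in the gas phase, always with the saddle point and the minima on both sides as optimised at B3LYP-D3(BJ)/def2-SVP, comes to 11.0 kcal/mol at B3LYP-D3(BJ)/def2-SVP, 9.6 kcal/mol at B3LYP-D3(BJ)/6-31G(d) and 14.0 kcal/mol at ωB97M-V/def2-TZVP.

Next the reaction energies. The geometry's own level yields a reaction energy of -50.3 kcal/mol in electronic energy between the separate, relaxed molecules of the two sides at B3LYP-D3(BJ)/def2-SVP in the gas phase. A single point with the other basis set gives a reaction energy of -52.9 kcal/mol in electronic energy between the separate, relaxed molecules of the two sides at B3LYP-D3(BJ)/6-31G(d)//B3LYP-D3(BJ)/def2-SVP in the gas phase. The third level has a reaction energy of -53.0 kcal/mol in electronic energy between the separate, relaxed molecules of the two sides at ωB97M-V/def2-TZVP//B3LYP-D3(BJ)/def2-SVP in the gas phase.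

That leaves the shifts of the barrier against the geometry's own level, in the same order of levels. Going from B3LYP-D3(BJ)/def2-SVP to B3LYP-D3(BJ)/6-31G(d)//B3LYP-D3(BJ)/def2-SVP, in electronic energy in the gas phase, lowers the barrier, counted from the separated molecules, by 1.4 kcal/mol. Going from B3LYP-D3(BJ)/def2-SVP to ωB97M-V/def2-TZVP//B3LYP-D3(BJ)/def2-SVP, in electronic energy in the gas phase, raises the barrier, counted from the separated molecules, by 3.0 kcal/mol.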